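`C[C@@:5]1(C2CC2)[O:4][O:1][O:2][CH2:8]1`

What is the barrier of this step in two kinds of calculation on one set of geometries, where does it stand in its class, and what carries over to a next step of that class?

C5 carries a methyl group and a cyclopropyl group, C8 carries two hydrogens, and these two carbons are bonded to each other in the five-membered ring of `C[C@:5]1(C2CC2)[CH2:8][O:2][O:1][O:4]1`, closed through O4, O1 and O2. The step as drawn is `C[C@@:5]1(C2CC2)[O:4][O:1][O:2][CH2:8]1>>[O:2]=[CH2:8].C/[C:5](C1CC1)=[O+:4]\[O-:1]`. The step drawn here, read from left to right, is a cycloreversion of a primary ozonide to a carbonyl oxide and a carbonyl compound. C5-C8 breaks and O1-O2 breaks, and the ring opens into two molecules. O2-C8 rises to a double bond in the carbonyl compound `C=O`. C5-O4 rises to a double bond in the carbonyl oxide `C/[C:5](=[O+:4]\[O-:1])C1CC1`, where O4 bears the formal positive charge and O1, now bonded to O4 alone, the formal negative charge.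

On geometries from B3LYP-D3(BJ)/def2-SVP throughout: electronic energies in the gas phase, with barriers from the reactant at its lowest located minimum. This step's barrier reads 15.5 kcal/mol at B3LYP-D3(BJ)/def2-SVP and 15.9 kcal/mol at B3LYP-D3(BJ)/def2-TZVP, a move by +0.4 kcal/mol. Its class, 31 steps computed alike, has a median of +0.5 kcal/mol for that change, with eight of ten from -0.2 kcal/mol to +1.3 kcal/mol: this step lies inside that span. In the median the class hardly moves, by +0.5 kcal/mol: what matters is the allowance; what carries over to a next step computed alike is the barrier at B3LYP-D3(BJ)/def2-SVP plus the class's median, with an allowance of 0.8 kcal/mol, as an estimate of the barrier at B3LYP-D3(BJ)/def2-TZVP: of the steps counted, eight of ten or more bear that out. If nothing is added, this step's barrier at B3LYP-D3(BJ)/def2-SVP is 0.4 kcal/mol off the one at B3LYP-D3(BJ)/def2-TZVP; with the median added the sum reads 16.0 kcal/mol and misses by 0.1 kcal/mol: within the allowance. The 31 steps counted include this step.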